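Notes to self on the amino shift in `C=[C:3]([N:9]=[C:5]=O)[N:8](C)N`. Start from the drawing. C3 is the inner carbon of a terminal alkene, and it carries two nitrogen groups. One is N9, the nitrogen of the isocyanate group, which is double-bonded to C5; C5 in turn is double-bonded to its oxygen. The other is N8, which bears a methyl group and an amino group. N8 and C5 are both attached through C3 and N9, with no bond between them in the reactant.

The labelled reaction is `C=[C:3]([N:9]=[C:5]=O)[N:8](C)N>>C=[C:3]=[N:9][C:5](=O)[N:8](C)N`. In the product `C=[C:3]=[N:9][C:5](=O)[N:8](C)N` the nitrogen N8 sits on the carbonyl carbon. N8-C5 forms and N8-C3 breaks. N9-C5 drops to a single bond, and C3-N9 rises to a double bond, which leaves C3 with two cumulated double bonds. At the saddle point the reacting atoms C3, N9, C5 and N8 form a ring of four atoms.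

The saddle point and the minima on both sides were optimised at B3LYP-D3(BJ)/def2-SVP; every other level named below is a single point on those geometries. Questions for these notes: how high is the barrier at the geometry's own level, what do the other levels give for it, and which way does each one move it?

Convention for everything below: energies are given in electronic energy at B3LYP-D3(BJ)/def2-SVP in the gas phase, unless something else is named, and a barrier is counted from the minimum at the reactant end of the path.

For the barriers, on the geometries optimised at B3LYP-D3(BJ)/def2-SVP, the saddle point's and those of the minima on both sides, the barrier in electronic energy above the minimum at the reactant end of the path in the gas phase comes to 49.1 kcal/mol at B3LYP-D3(BJ)/def2-SVP, 49.2 kcal/mol at B3LYP/def2-SVP, 49.6 kcal/mol at M06-2X/def2-TZVP and 46.9 kcal/mol at ωB97M-V/def2-TZVP.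

Next the energy change across the step, same order of levels. At the geometry's own level the step has a reaction energy of 13.3 kcal/mol in electronic energy between the minima at the two ends of the path at B3LYP-D3(BJ)/def2-SVP in the gas phase. Leaving out the dispersion term gives a reaction energy of 11.9 kcal/mol in electronic energy between the minima at the two ends of the path at B3LYP/def2-SVP//B3LYP-D3(BJ)/def2-SVP in the gas phase. The third level yields a reaction energy of 12.4 kcal/mol in electronic energy between the minima at the two ends of the path at M06-2X/def2-TZVP//B3LYP-D3(BJ)/def2-SVP in the gas phase. The fourth yields a reaction energy of 11.8 kcal/mol in electronic energy between the minima at the two ends of the path at ωB97M-V/def2-TZVP//B3LYP-D3(BJ)/def2-SVP in the gas phase.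

Now the shifts of the barrier against the geometry's own level. For the dispersion term: at B3LYP-D3(BJ)/def2-SVP, in electronic energy, the D3(BJ) dispersion term moves the barrier, counted from the minimum at the reactant end of the path, by 0.1 kcal/mol, which counts as about the same. For the third level: in electronic energy in the gas phase, the change from B3LYP-D3(BJ)/def2-SVP to M06-2X/def2-TZVP//B3LYP-D3(BJ)/def2-SVP moves the barrier, counted from the minimum at the reactant end of the path, by 0.5 kcal/mol, which counts as about the same. For the fourth level: in electronic energy in the gas phase, the change from B3LYP-D3(BJ)/def2-SVP to ωB97M-V/def2-TZVP//B3LYP-D3(BJ)/def2-SVP lowers the barrier, counted from the minimum at the reactant end of the path, by 2.2 kcal/mol.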